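`C[C:8]1(C)[O:3][CH:9]=[C:7]1c1cccc(C#N)c1>>C[C:8](C)=[C:7](c1cccc(C#N)c1)[CH:9]=[O:3]`

`CCC(=O)[C:7]1=[CH:9][O:3][C:8]1(C)C>>CCC(=O)[C:7]([CH:9]=[O:3])=[C:8](C)C`

Taken from left to right as drawn, each of the two reactions is a four-electron ring opening of a 2H-oxete.

Both the 3-cyanophenyl member and the propanoyl member have as their left-hand side the same four-membered ring, built from one oxygen and three carbons and containing one carbon-carbon double bond. Around this ring the atoms run O3, C9, C7, C8; C9 bears one hydrogen and C8 bears two methyl groups, with the double bond between C9 and C7. On each right-hand side the ring is gone and an open-chain aldehyde stands in its place, with C9 as the aldehyde carbon. The O3-C8 bond breaks. O3-C9 rises to a double bond, C7-C8 rises to a double bond, and C9-C7 drops to a single bond. The one group that differs is the substituent on C7, an atom whose bonds change, and it stands on C7 on both sides of each reaction. In the 3-cyanophenyl member, a phenyl ring is joined to C7 through a ring carbon, and the cyano group lies further off, at the meta position of that ring. In the propanoyl member, the carbonyl carbon of the group is joined to C7, and the carbonyl oxygen and the ethyl end lie further off.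

Both reaction energies are defined alike: the difference between the reactant and the product, each at its lowest located minimum, with the left-hand side subtracted; what is compared throughout is the electronic reaction energy in the gas phase; at neither level is a structure relaxed again: reactants and products stand as optimised at B3LYP-D3(BJ)/def2-SVP; lower means more negative or less positive, and a lower member is named only where the two differ by more than 1.0 kcal/mol.

For the reaction energy at B3LYP-D3(BJ)/def2-SVP the calculation returns -18.6 kcal/mol for the 3-cyanophenyl member and -16.0 kcal/mol for the propanoyl member; the 3-cyanophenyl member's reaction energy is the lower of the two, by 2.6 kcal/mol.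

Taken at B3LYP-D3(BJ)/def2-TZVP, the reaction energy is -19.5 kcal/mol in the 3-cyanophenyl member's case and -16.6 kcal/mol in the propanoyl member's: a difference of 2.9 kcal/mol, and the 3-cyanophenyl member lies lower.

Run the propanoyl member's reaction forwards and the 3-cyanophenyl member's backwards, on paper: the energy of that exchange is the propanoyl member's reaction energy less the 3-cyanophenyl member's.

Between B3LYP-D3(BJ)/def2-SVP and B3LYP-D3(BJ)/def2-TZVP the shifts in reaction energy are -0.9 kcal/mol for the 3-cyanophenyl member, -0.6 kcal/mol for the propanoyl member; that takes the difference from +2.6 kcal/mol to +2.9 kcal/mol: a change of 0.3 kcal/mol.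

Within the class (367 counted pairs from 263 reactions), signs aside, the median is 0.9 kcal/mol for a reaction energy's shift and 0.6 kcal/mol for a difference's change, and 1.2 kcal/mol bounds the change in eight pairs out of ten; for the 302 pairs that can be ranked at B3LYP-D3(BJ)/def2-SVP, the ranking at B3LYP-D3(BJ)/def2-TZVP is the same in 285, reversed in none and too close to call in 17; this pair was itself counted for the class.

For one more pair from the class, the difference at B3LYP-D3(BJ)/def2-SVP serves as the estimate at B3LYP-D3(BJ)/def2-TZVP, to within 1.2 kcal/mol eight times out of ten; in 285 of the 302 ranked pairs the lower member stays the same; for a single reaction energy the median shift is 0.9 kcal/mol: above a difference's 0.6 kcal/mol, yet under twice that; what is measured is the change of level, not the error of either level.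

The rule, applied to this pair, misses by 0.3 kcal/mol, within the 1.2 kcal/mol allowed; the 3-cyanophenyl member stays the lower member, at B3LYP-D3(BJ)/def2-SVP and at B3LYP-D3(BJ)/def2-TZVP.

How often such an estimate holds was counted on some computed cases of the class; for further cases it may hold less often.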